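Question: follow the rearrangement of `CC1=COC(O)C1=O` to `CC(=C=O)C1OC1O` along its computed path, and say where the transition state lies and what the barrier is.

Answer. Start with what the drawn structures show. With labels the reactant is `C[C:4]1=[CH:3]O[CH:6](O)[C:5]1=O`. It is a ring of five atoms: C3, C4, C5, C6 and an unlabelled oxygen. C4 carries a methyl group and is drawn with a double bond to C3, which bears one hydrogen and is bonded to the ring oxygen. C5 is the carbonyl carbon of a ketone and sits between C4 and C6. C6 carries a hydroxyl group and a hydrogen, and it is bonded to the same ring oxygen as C3. The ring oxygen therefore bridges C3 and C6 from the start.

The product with labels is `C[C:4](=[C:5]=O)[CH:3]1O[CH:6]1O`. Here C3, C6 and the oxygen make a ring of three atoms, an epoxide that keeps the hydroxyl group on C6. C4 still holds its methyl group, and it is now placed outside the ring as the inner carbon of a ketene whose carbonyl carbon is C5.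

Comparing the two drawings gives the bond changes. C6-C3 forms and closes the small ring. C6-C5 breaks and opens the large ring. C5-C4 rises to a double bond. C4-C3 drops to a single bond. In effect C6 moves from C5 to C3, and the reacting atoms C3, C4, C5 and C6 form a ring of four atoms at the transition state.

Three questions are open. Does the path pass through one stage or through several? Where on the path does the transition state come? How far are C6-C3 and C6-C5 at that place, and how high is the energy?

Two conventions come in ahead of the numbers. For the energies, unless something else is named, an energy here is an electronic energy at B3LYP-D3(BJ)/def2-SVP in the gas phase, and a barrier is counted from the minimum at the reactant end of the path. For the bonds, bond orders are Wiberg bond orders in the IAO basis.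

On the shape of the path, the path has a single stage. As for the place of the top, the transition state comes at 58% of the stretch of the path in which the bonds change, and judged by how far the bond changes have come, the transition state is central.

The thing to look at there is C6, which lies between the carbon it leaves and the carbon it joins. In the calculation, 58% into the stretch of the path in which the bonds change, the electronic energy at B3LYP-D3(BJ)/def2-SVP in the gas phase stands at 84.6 kcal/mol above the minimum at the reactant end of the path; C6-C3 is 1.82 Å long (bond order 0.49), C6-C5 is 2.12 Å long (0.32).

How does each of the two bonds at C6 run through its own change? For the bond that opens the large ring, C6-C5 reaches half of its change at 49% of the stretch of the path in which the bonds change. For the bond that closes the small ring, C6-C3 reaches half of its change at 59% of that stretch.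

The height of this point is the barrier of the step. The path's own level gives a barrier of 84.6 kcal/mol in electronic energy above the minimum at the reactant end of the path at B3LYP-D3(BJ)/def2-SVP in the gas phase. A single-point energy on the same geometries gives a barrier of 84.2 kcal/mol in electronic energy above the minimum at the reactant end of the path at ωB97M-V/def2-TZVP//B3LYP-D3(BJ)/def2-SVP in the gas phase.

What remains is the product end of the stretch. The things to check there are the length of C6-C3 in the epoxide, the distance between C6 and the ketene carbon C5, and the energy that the molecule keeps. At that end, 99% into the stretch of the path in which the bonds change, the electronic energy at B3LYP-D3(BJ)/def2-SVP in the gas phase stands at 54.9 kcal/mol above the minimum at the reactant end of the path; C6-C3 is 1.51 Å long (bond order 0.92), C6-C5 is 2.35 Å long (0.04).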